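On seeing the structures, the forecaster thought of a ring closure in which a four-carbon chain and a two-carbon alkene join at both ends. The reaction as drawn is `FC(F)(F)/[CH:7]=[CH:3]/[CH:6]=[CH2:8].O=C/[CH:9]=[CH:2]/Cl>>O=C[C@@H:9]1[CH2:8][CH:6]=[CH:3][C@H:7](C(F)(F)F)[C@H:2]1Cl`. C8-C9 forms and C7-C2 forms, and the product holds a six-membered ring. C7 bears the trifluoromethyl group, C2 bears the chlorine and C9 bears the aldehyde group, while C8 is a bare methylene end.

How high should the barrier be? The forecaster reasoned that the trifluoromethyl group would pull electron density out of the four-carbon partner and leave it a weak donor. It reasoned that the chlorine would partly undo what the aldehyde group does for the alkene. Both effects were expected to push the barrier above that of the unsubstituted pair.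

How long should the two new contacts be at the saddle point? The forecaster expected them to be clearly unequal. C7-C2 joins two substituted carbons, and the forecaster thought that repulsion between their groups and a depleted orbital coefficient at C7 would keep this contact the longer one. C8-C9 was expected to be the shorter one, since the forecaster pictured a larger coefficient at the methylene end meeting the aldehyde-bearing carbon.

Where on the path should the saddle point lie? The forecaster judged that neither new bond would be close to its final length and that both fragments would be only partly pyramidalised. It concluded that the transition state would be central.

Now the calculation, beginning with names: partner A is `[CH2:8]=[CH:6]/[CH:3]=[CH:7]/C(F)(F)F`, which bears C3, C6, C7 and C8, and partner B is `O=C/[CH:9]=[CH:2]/Cl`, which bears C2 and C9. The reacting atoms form a ring of six atoms at the transition state, in an endo arrangement with the aldehyde carbonyl group s-cis to the reacting double bond beside it, and the optimised saddle point has a single imaginary frequency of 462i cm-1.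

What is the length of the contact at the methylene end? The optimised structure shows a C8-C9 distance of 2.35 Å at the transition state. On this distance, the forecast of 2.18 Å for C8-C9 came out 0.17 Å too short.

And the contact between the two substituted carbons? Here the saddle point has a C7-C2 distance of 2.17 Å. The forecast of 2.42 Å for C7-C2 came out 0.25 Å too long.

What does the climb cost? A convention comes in at this point: what follows is electronic energy at B3LYP-D3(BJ)/def2-TZVP on geometries from B3LYP-D3(BJ)/def2-SVP in the gas phase wherever nothing else is named, with each barrier counted from the separated molecules. With other functionals and basis sets tried on one geometry, keeping the structures of the saddle point and of the minima on both sides as B3LYP-D3(BJ)/def2-SVP gave them, the barrier in electronic energy above the separated molecules in the gas phase is 12.2 kcal/mol at B3LYP-D3(BJ)/def2-SVP, 14.1 kcal/mol at M06-2X/6-31G(d), 15.7 kcal/mol at PBE0-D3(BJ)/def2-TZVP, 16.7 kcal/mol at ωB97X-D/def2-SVP and 18.3 kcal/mol at B3LYP-D3(BJ)/def2-TZVP. As to the height, the blind forecast of 21.0 kcal/mol for the barrier in electronic energy above the separated molecules at B3LYP-D3(BJ)/def2-TZVP//B3LYP-D3(BJ)/def2-SVP in the gas phase came out 2.7 kcal/mol too high.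

How far have the bonds come at the top? For the terms used, bond orders are Wiberg bond orders in the IAO basis and charges are IAO charges, at B3LYP-D3(BJ)/def2-SVP. In the computed bond orders, C8-C9 stands at 29% of its change in bond order at the transition state, and C7-C2 stands at 41% of its change in bond order. The calculation also finds that on average the two forming bonds stand at 35% of their change in bond order. Regarding the place of the saddle point on the path, the blind forecast that the transition state would be central does not hold: the saddle point is early.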